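You asked me this: in the ring closure `CCC[C:6]#[N+:4][S-:8].FC(F)(F)[C:7]#[N:1]>>CCC[c:6]1[n:4][s:8][c:7](C(F)(F)F)[n:1]1` and its three relatives, what changes from member to member along with the barrier?

Let us start with the bonds that have to be made. Two bonds form, C6-N1 and S8-C7, and the drawing marks none as broken. Every member uses the same reactant, `CCC[C:6]#[N+:4][S-:8]`. In it C6 carries the propyl chain and is joined by a triple bond to N4, N4 carries a positive charge, and S8, bonded to N4, carries a negative one. The ends of this reactant, C6 and S8, meet the triple bond of the other reactant, C7 and N1: C6 bonds to N1, and S8 bonds to C7. A product such as `CCCc1nsc(C(F)(F)F)n1` holds a five-membered ring of two carbons, two nitrogens and one sulfur.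

What varies is the group on C7, and C7 is itself one of the reacting atoms. Four partners carry that group: `[N:1]#[C:7]C(F)(F)F` has trifluoromethyl, `[N:1]#[C:7]c1cccc(Cl)c1` has 3-chlorophenyl, `[N:1]#[C:7]C1OCCO1` has 1,3-dioxolan-2-yl, and `[N:1]#[C:7]c1cc(F)cc(F)c1` has 3,5-difluorophenyl. As drawn, they fall into two pairs. In the 3-chlorophenyl and 3,5-difluorophenyl members, C7 is bonded to a carbon of a benzene ring, with the halogens at meta positions. In the trifluoromethyl and 1,3-dioxolan-2-yl members, C7 is bonded to a carbon with four single bonds, bearing three fluorines in one case and two ring oxygens and a hydrogen in the other.

So, how high is each barrier, and what else moves from member to member?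

For the energies that come next, unless something else is named, barriers are counted from the separated molecules and given in electronic energy, in the gas phase, at ωB97M-V/def2-TZVP//B3LYP-D3(BJ)/def2-SVP. The climb to the transition state comes out, in rising order of the barrier in electronic energy above the separated molecules at ωB97M-V/def2-TZVP//B3LYP-D3(BJ)/def2-SVP in the gas phase: the trifluoromethyl member, 0.4 kcal/mol; the 1,3-dioxolan-2-yl member, 4.3 kcal/mol; the 3-chlorophenyl member, 6.1 kcal/mol, and the 3,5-difluorophenyl member, 6.5 kcal/mol, about the same. The four members span a range of 6.1 kcal/mol between the lowest and the highest value of the barrier in electronic energy above the separated molecules at ωB97M-V/def2-TZVP//B3LYP-D3(BJ)/def2-SVP in the gas phase in the series.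

Take the energy of the whole reaction next. Across the four ring closures, in rising order of the reaction energy in electronic energy between the separate, relaxed molecules of the two sides at ωB97M-V/def2-TZVP//B3LYP-D3(BJ)/def2-SVP in the gas phase: the trifluoromethyl member, -64.4 kcal/mol; the 1,3-dioxolan-2-yl member, -58.8 kcal/mol, and the 3,5-difluorophenyl member, -58.4 kcal/mol, and the 3-chlorophenyl member, -57.8 kcal/mol, about the same.

Now the transition state itself: how far has each new bond come there? The bond orders are of Wiberg's kind, in the IAO basis, at B3LYP-D3(BJ)/def2-SVP. The transition state is early in all four members. We can go through the two bonds member by member. C6-N1 has covered 17% of the way to its product bond order at the transition state of the trifluoromethyl member, and S8-C7 has covered 24% of the way to its product bond order. C6-N1 has covered 19% of the way to its product bond order at the transition state of the 1,3-dioxolan-2-yl member, and S8-C7 has covered 24% of the way to its product bond order. C6-N1 has covered 22% of the way to its product bond order at the transition state of the 3-chlorophenyl member, and S8-C7 has covered 22% of the way to its product bond order. At the transition state of the 3-chlorophenyl member, C6-N1 and S8-C7 are about equally far along. C6-N1 has covered 23% of the way to its product bond order at the transition state of the 3,5-difluorophenyl member, and S8-C7 has covered 23% of the way to its product bond order. The same question for the other benzene ring member has its own answer: S8-C7 and C6-N1 are about equally far along at the transition state of the 3,5-difluorophenyl member.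

Lengths are the remaining quantity, and C6-N1 comes up here. In the optimised structures, in rising order of the length of C6-N1 at the transition state: the 3,5-difluorophenyl member, 2.09 Å, and the 3-chlorophenyl member, 2.09 Å, about the same; the 1,3-dioxolan-2-yl member, 2.18 Å; the trifluoromethyl member, 2.23 Å.

Does the barrier go along with this distance?

Among the four members, in every pair that differs in both, the lower barrier in electronic energy above the separated molecules at ωB97M-V/def2-TZVP//B3LYP-D3(BJ)/def2-SVP in the gas phase goes with the longer C6-N1 distance at the transition state.

The other new bond is S8-C7. In the same structures, in rising order of the length of S8-C7 at the transition state: the trifluoromethyl member, 2.48 Å, and the 1,3-dioxolan-2-yl member, 2.51 Å, about the same; the 3,5-difluorophenyl member, 2.59 Å, and the 3-chlorophenyl member, 2.62 Å, about the same.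

Does the barrier go along with this distance as well?

Among the four members, in every pair that differs in both, the lower barrier in electronic energy above the separated molecules at ωB97M-V/def2-TZVP//B3LYP-D3(BJ)/def2-SVP in the gas phase goes with the shorter S8-C7 distance at the transition state; in one further pair the barrier differs though that distance does not.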